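`C[C@H:1]([C:8](=O)O)[NH:5][NH2:7]`

C8-N7 is the new bond to be made in `C[C@H:1]([C:8](=O)O)[NH:5][NH2:7]>>[H]/[N:5]=[CH:1]\C.O=[C:8](O)[NH2:7]`. In the same step C1-C8 breaks and N5-N7 breaks. What is called its class here: steps of two public data sets, computed anew, whose bonds form, break and change in order between the same elements and in the same pattern as this one's. The reactant `C[C@@H:1]([NH:5][NH2:7])[C:8](=O)O` is a single molecule, a propanoic acid that carries a hydrazine unit on the carbon next to the carboxyl carbon. That carbon is C1, a stereocentre as drawn. It bears one hydrogen, a methyl group, the carboxyl carbon C8 and the nitrogen N5. N5 bears one hydrogen and is joined to the terminal nitrogen N7, which bears two hydrogens. C8 bears a carbonyl oxygen and a hydroxyl group. As drawn, C8 and N7 are the two ends of an open chain that runs from C8 through C1 and N5 to N7. C1-C8 breaks, and the carboxyl group leaves C1. N5-N7 breaks, and the hydrazine unit is cut in two. C8-N7 forms, and the two ends of the chain are joined. C1-N5 rises to a double bond. No hydrogen changes its atom: C1 keeps its one, N5 its one and N7 its two. Neither oxygen of the carboxyl group is part of a bond that changes, and the methyl group stays on C1. At the saddle point the reacting atoms C1, C8, N7 and N5 form a ring of four atoms. One molecule gives two. The imine `[H]/[N:5]=[CH:1]\C` has the new double bond between C1 and N5, and C1, now with three neighbours, is no longer a stereocentre. The carbamic acid `[NH2:7][C:8](=O)O` has the new C8-N7 bond, and C8 now bears an amino group where it bore C1. Counted from the minimum at the reactant end of the path: electronic energies, gas phase, geometries from B3LYP-D3(BJ)/def2-SVP throughout. This step's barrier reads 66.6 kcal/mol at B3LYP/def2-SVP and 66.2 kcal/mol at B3LYP-D3(BJ)/def2-SVP, a move by -0.4 kcal/mol. Of its class 48 steps are computed alike: for them that move has a median of -0.7 kcal/mol, and eight of ten lie between -1.4 kcal/mol and 0.0 kcal/mol: this step lies inside that span. In eight of ten or more of these steps the class's median, added to the barrier at B3LYP/def2-SVP, gave the barrier at B3LYP-D3(BJ)/def2-SVP to within 0.7 kcal/mol: on a next step of the class computed alike allow for that much. On this step itself 66.6 kcal/mol with the median added gives 65.9 kcal/mol, 0.3 kcal/mol from the 66.2 kcal/mol at B3LYP-D3(BJ)/def2-SVP: within that allowance; without the median added the miss is 0.4 kcal/mol; this step is itself among the 48 steps counted.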